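A: `CC(=O)[C@@H:9]1[O:10][CH2:2]1>>CC(=O)[CH2:9][O+:10]=[CH-:2]` is the first reaction. C9-H2 forms. C2-H2 breaks, and C9-C2 breaks as well. C2-O10 rises to a double bond.
B: Describe the ring and the acetyl group before the hydrogen moves.
A: The reactant is `CC(=O)[C@@H:9]1[O:10][CH2:2]1`. It is an epoxide, a three-membered ring of two carbons and one oxygen, with an acetyl group on one ring carbon. C9 is the ring carbon that bears the acetyl group and one hydrogen. C2 is the ring methylene, and H2 is one of its two hydrogens. O10 bridges C9 and C2. The bonds to hydrogen are three in the acetyl methyl, one on C9 and two on C2, six by count.
B: H2 moves from C2 to the neighbouring carbon C9, then.
A: Yes, and the ring is gone at the end. The product is `CC(=O)[CH2:9][O+:10]=[CH-:2]`, an open chain. C9 is now a methylene between the ketone carbon and O10. O10 carries a positive formal charge and is drawn with a double bond to C2. C2 keeps one hydrogen and carries a negative formal charge. The acetyl group is drawn alike on both sides.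
B: Which group moves in the molecule set beside it?
A: `[H]/N=C(\C)[N:7](N)[O:8][CH3:6]>>[H]/N=C(\C)[N+:7](N)([O-:8])[CH3:6]` is the second reaction. C6-N7 forms. C6-O8 breaks. The group that moves is a methyl group.
B: Say what N7 bears at the start.
A: The reactant is `[H]/N=C(\C)[N:7](N)[O:8][CH3:6]`. N7 has three neighbours: an amino group, the oxygen O8 of a methoxy group, and the carbon of an amidine unit, which also holds a methyl group and a doubly bonded imine nitrogen with one hydrogen. C6 is the methyl carbon on O8. There is no ring in this molecule. The bonds to hydrogen are one on the imine nitrogen, three in the amidine methyl, two in the amino group and three on C6, nine by count.
B: O8 stays on N7 throughout, as drawn.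
A: It does. The product is `[H]/N=C(\C)[N+:7](N)([O-:8])[CH3:6]`. N7 has four neighbours there and a positive formal charge; C6 is one of them. O8 has N7 as its single neighbour and carries a negative formal charge. The amino group and the amidine unit are drawn alike on both sides.
B: Compare the formal charges and the moving groups of the two drawings.
A: Alike: each reactant is drawn free of formal charges, and each product has a positive and a negative formal charge on two atoms bonded to each other. In each, an atom leaves one partner and ends on the atom next to that partner. Each product has the same atoms as its reactant. Unlike: in the first reaction a ring opens and a carbon-carbon bond breaks, while in the second reaction there is no ring to open. The first reaction moves a lone hydrogen atom, the second a carbon with its three hydrogens. The positive charge ends on oxygen in the first reaction and on nitrogen in the second; the negative charge ends on carbon in the first and on oxygen in the second. One molecule holds carbon, hydrogen and oxygen; the other has three nitrogens too.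
B: Name the kind of atom at the ends of the changing bonds.
A: Reading the moving atoms off the drawings, one or more of the bonds that form or break in the first reaction end at a hydrogen atom, in the second reaction none does; both start from one molecule and end as one.
A: All barriers here stand at ωB97M-V/def2-TZVP on geometries from B3LYP-D3(BJ)/def2-SVP in the gas phase; each barrier is counted from the minimum at the reactant end of the path. Zero-point and thermal terms come from a frequency calculation at B3LYP-D3(BJ)/def2-SVP, at 298.15 K. For the first reaction, in kcal/mol: 78.9 in electronic energy, 75.3 with zero-point energy, 75.3 as an enthalpy, 75.8 as a free energy (harmonic, 1 atm), 75.4 as a free energy (low modes after Grimme, 1 M). The second reaction's barrier in kcal/mol: electronic energy 75.1; with zero-point energy 72.9; enthalpy 72.8; free energy (harmonic, 1 atm) 73.0; free energy (low modes after Grimme, 1 M) 73.1. From 1 atm to 1 M neither free-energy barrier moves: in each reaction one species becomes one saddle point. What is left of the last step once the standard state is set aside, about -0.4 in the first reaction and about 0.0 kcal/mol in the second, is the low modes' treatment after Grimme.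
B: Place the shift of H2 among other hydrogen shifts from carbon to carbon.
A: For the epoxide opening, -3.6 kcal/mol is the first reaction's zero-point step; the 830 reactions from one molecule, where a hydrogen goes from carbon to carbon, have a median of -3.7, with the first tenth at -5.2 and the last at -2.7 kcal/mol: it lies between the two tenths. Next to it stands the methyl group's move from oxygen to nitrogen: -2.2 kcal/mol is the second reaction's zero-point step; the 5,257 reactions from one molecule with no hydrogen among the atoms whose bonds form or break have a median of -1.9, with the first tenth at -3.3 and the last at -0.8 kcal/mol: it lies between the two tenths.
B: Put the hydrogen shift and the methyl shift next to each other.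
A: Computed for the two shifts, adding zero-point energy moves the first reaction's barrier by -3.6 and the second reaction's by -2.2 kcal/mol: the first reaction's step is the lower by 1.4 kcal/mol.
B: Counting on from the six and the nine bonds to hydrogen in the drawings, above 2,500 cm-1 the first reaction has six modes in the reactant and five at the saddle point, the second nine and nine; in both the first count equals the number of bonds to hydrogen atoms.
A: With C2-H2 as the breaking bond to hydrogen, in the calculation the modes above 2,500 cm-1 move the first reaction's barrier by -5.0 and the second's by 0.0 kcal/mol: the first reaction's part is the lower by 5.0 kcal/mol; all other modes together move the first's by +1.4 and the second's by -2.2 kcal/mol. Hydrogen moves in the first reaction and a methyl carbon in the second, and as in 79 of 100 pairs of this kind, the reaction with a hydrogen among the atoms whose bonds form or break has the lower zero-point step. The modes above 2,500 cm-1 are the stretches of the bonds to hydrogen; in the first reaction the hydrogen whose bond breaks has no such stretch at the saddle point, and that stretch's zero-point energy comes off the barrier.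
B: Back at the epoxide opening and the methyl shift as wholes, in electronic energy the first reaction's barrier is the higher by 3.8 kcal/mol, in free energy (low modes after Grimme, 1 M) by 2.3 kcal/mol: the gap has shrunk by 1.5 kcal/mol.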